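Let us put on the board what the forecaster could see, and what was hidden. Visible were the two drawn structures, the list of bonds that change, and the method to be used. Hidden was every number of the calculation.

The reactant is `C/[N:3]=[N+:6](/[O-:2])[CH2:9]O` and the product is `C/[N:3]=[N:6]/[O:2][CH2:9]O`. In the reactant C9, a methylene carbon bearing a hydroxyl group, is bonded to N6, which carries the formal positive charge, and O2 next to it carries the formal negative charge. In the product C9 is bonded to O2, and both formal charges are gone. C9-O2 forms and C9-N6 breaks. O2, N6 and C9 are the three reacting atoms, so the transition state holds a ring of three atoms.

Now the reasoning from the structures alone. The forecaster pictured C9 held above the nitrogen-oxygen bond and partly attached to both of its atoms. It reasoned that a shift of a saturated carbon over a unit of two atoms should be electronically disfavoured. The forecaster thought that the hydroxyl oxygen on the migrating carbon could feed lone-pair density into it, and that the remaining fragment could carry negative charge, so the cost should be softened. It expected both partial bonds to be stretched beyond single-bond length and to be roughly alike, with the carbon-oxygen contact guessed as the slightly shorter one. The forecaster argued that two such alike partial bonds should place the transition state as central.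

We turn to the geometry at the saddle point, where the calculation gives 2.16 Å for C9-O2 and 2.08 Å for C9-N6 at the transition state. The guess that the carbon-oxygen contact would be the slightly shorter one does not hold. To ask what these contacts amount to we need a convention: the bond orders are of Wiberg's kind, in the IAO basis and the charges are IAO charges, at B3LYP-D3(BJ)/def2-SVP on the data set's geometries. With that, the calculation gives C9-O2 with a bond order of 0.23 at the transition state and C9-N6 with a bond order of 0.30. On how far each has come: C9-O2 has made 19% of its change in bond order, and C9-N6 has made 66% of its change in bond order. For the pair, the two forming and breaking bonds have made 43% of their change in bond order on average. The charges on the three ring atoms come out as C9 with a charge of 0.12 e, N6 with a charge of 0.09 e and O2 with a charge of -0.48 e.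

Next we ask how high this three-membered arrangement stands, and for that we fix the convention: unless something else is named, an energy here is an electronic energy at B3LYP-D3/TZVP in the gas phase, and a barrier is counted from the reactant as the data set optimised it on its own. The energies are the RGD1 data set's own, at B3LYP-D3/TZVP; the set assigned the saddle point to this reaction with a trained classifier and reports no path followed from it at a DFT level; bond orders and charges are ours, at B3LYP-D3(BJ)/def2-SVP on the data set's geometries. For the forward direction the calculation gives a barrier of 50.5 kcal/mol in electronic energy at B3LYP-D3/TZVP in the gas phase (above the reactant as the data set optimised it on its own). Between the two sides it gives a reaction energy of -11.0 kcal/mol in electronic energy at B3LYP-D3/TZVP in the gas phase (between the molecules of the two sides, each as the data set optimised it on its own). For the way back it gives a reverse barrier of 61.4 kcal/mol in electronic energy at B3LYP-D3/TZVP in the gas phase (above the product as the data set optimised it on its own).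

Now we go down the board guess by guess. On the breaking bond: the blind forecast of 2.08 Å for C9-N6 at the transition state came out exactly right, which counts as a hit. On the forming bond: the forecast of 2.02 Å for C9-O2 came out 0.14 Å too short, which counts as a hit. On the place of the saddle point between the two sides: the blind forecast that the transition state would be central holds: this is a central transition state. On the height: the blind forecast of 38.0 kcal/mol for the barrier in electronic energy at B3LYP-D3/TZVP in the gas phase (above the reactant as the data set optimised it on its own) came out 12.5 kcal/mol too low.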